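What has to be made and broken when `C[C:1](=[CH2:6])[C:5](c1ccc(Br)cc1)=[N+:9]=[N-:4]>>C[C:1]1=[C:5](c2ccc(Br)cc2)[N:9]=[N:4][CH2:6]1` runs from left to right?

As drawn, from left to right, this step is a 1,5-electrocyclisation of a vinyldiazo compound to a 3H-pyrazole.

One bond forms, C6-N4, and the drawing has none that breaks. C6-N4 closes the ring, joining the methylene carbon C6 to the terminal nitrogen N4. Two carbon-carbon bonds change along with it: C6-C1 drops to a single bond, and C1-C5 rises to a double bond; the carbon-nitrogen bond C5-N9 also drops to a single bond.

Now look at what the reacting atoms carry. In the reactant, C5 bears the diazo group, with N9 bonded to C5 and N4 at the end of the chain. N9 has the formal positive charge and N4 the formal negative one. C5 also bears a para-bromophenyl group. Its neighbour C1 bears a methyl group and is doubly bonded to C6, which has two hydrogens. The product is a neutral five-membered ring of C1, C5, N9, N4 and C6, and neither nitrogen has a formal charge there.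

Barriers are told in electronic energy, at B3LYP-D3(BJ)/def2-SVP; each barrier stands above the reactant at its lowest located minimum; a solvent model enters by single points alone, on the geometries optimised in the gas phase.

For this step a barrier of 23.0 kcal/mol in a conductor-like polarizable continuum model of acetonitrile stands beside one of 22.5 kcal/mol in the SMD (solvation model based on density) continuum model of acetonitrile; the shift with the change of model is -0.5 kcal/mol.

Among the steps counted for the class, 97 in all, the shift of the barrier has -0.6 kcal/mol as its median and -0.7 kcal/mol to -0.3 kcal/mol as the span of eight in ten; this step, itself counted, lies within that span.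

For a further step that belongs to this class, the barrier in the conductor-like model of acetonitrile less 0.6 kcal/mol serves as the estimate of the one in the SMD model of acetonitrile; that estimate has a margin of 0.3 kcal/mol (so far does the span reach from its median); what the margin covers is the shift's spread among the counted steps, not a model's error.

Carried out on this step, the rule gives 23.0 kcal/mol less 0.6 kcal/mol, that is 22.4 kcal/mol; the calculation in the SMD model of acetonitrile gives 22.5 kcal/mol, so that 0.1 kcal/mol lies between the two, inside the margin; with nothing taken off the gap would be 0.5 kcal/mol.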